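`N#CC[N:6]=[N+:4]=[N-:7].CCOC(=O)C[C:2]#[CH:5]`

Let us start with what has to be made and what has to be broken: N6-C2 and N7-C5 are the two bonds to make, and the drawing marks no bond to break outright. Here is the step, with its labels: `N#CC[N:6]=[N+:4]=[N-:7].CCOC(=O)C[C:2]#[CH:5]>>CCOC(=O)C[c:2]1[n:6](CC#N)[n:4][n:7][cH:5]1`. As drawn, from left to right, this step is a 1,3-dipolar cycloaddition of an azide to an alkyne.

Take the azide on the left. N6 carries the methylene that bears the cyano group, N4 stands in the middle with the formal positive charge, and N7 is the end atom with the formal negative charge. Now the alkyne. C2 is the inner carbon, joined to the methylene of the ester side chain, and C5 is the terminal carbon with its hydrogen. C2-C5 is drawn as a triple bond on the left and as a ring bond on the right, and the two atoms stay joined. N4-N7 also stays joined. On the right we read a five-membered ring of three nitrogens and two carbons. The drawing links N6, the azide nitrogen with the substituent, to C2, the alkyne carbon with the substituent, so the two side chains end up on neighbouring ring atoms. The cyano group and the ester group are drawn alike on both sides, and we leave them on the board for now.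

Before any numbers go up, we fix two conventions. Unless something else is named, an energy here is an electronic energy at B3LYP-D3(BJ)/def2-SVP in the gas phase, and a barrier is counted from the complex of the two partners. The bond orders are of Wiberg's kind, in the IAO basis.

Our attention goes to the four atoms N6, C2, N7 and C5. Where do they stand near the start of the stretch in which the bonds change? Once 4% of the stretch of the path in which the bonds change lies behind, the electronic energy at B3LYP-D3(BJ)/def2-SVP in the gas phase has come to 12.7 kcal/mol above the complex of the two partners; N6-C2 measures 2.49 Å (bond order 0.07), N7-C5 measures 2.43 Å (0.09).

With those distances on the board, where along the stretch does the transition state lie? 29% of the stretch of the path in which the bonds change lies before the transition state. How far have the bond changes come at that point? Judged by how far the bond changes have come at the transition state, 22% on average (under 40% early, over 60% late), the transition state is early; the per cent of the stretch says where it lies on the way, which is another measure. And how high does the transition state stand? The calculation gives an 18.8 kcal/mol barrier at B3LYP-D3(BJ)/def2-SVP in the gas phase, in electronic energy, above the complex of the two partners. Beside it stands a 23.1 kcal/mol barrier at ωB97M-V/def2-TZVP//B3LYP-D3(BJ)/def2-SVP in the gas phase, in electronic energy, above the complex of the two partners.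

Along the path the bonds change in one stage. Back to N6-C2 and N7-C5: what are their lengths and orders near the middle of the stretch? Once 51% of the stretch of the path in which the bonds change lies behind, the electronic energy at B3LYP-D3(BJ)/def2-SVP in the gas phase has come to 9.3 kcal/mol above the complex of the two partners; N6-C2 measures 2.03 Å (bond order 0.54), N7-C5 measures 1.83 Å (0.70).

At 51% of that stretch the path is not yet at its end: the energy there lies 78.4 kcal/mol above the minimum at the product end of the path. The step as a whole carries a reaction energy of -69.1 kcal/mol at B3LYP-D3(BJ)/def2-SVP in the gas phase, in electronic energy, between the minima at the two ends of the path.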